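The bonds at stake in `C[C:3]1=[C:9](c2ccccc2F)[CH2:8]C[CH2:6]1>>C[C:3]1=[CH:6]C[CH:8]=[C:9]1c1ccccc1F.[H][H]` are H8-C8 and C6-H6, which break, and H8-H6, which forms. The step drawn here, read from left to right, is a loss of dihydrogen from a five-membered ring (a 1,4-elimination across the ring). In the reactant `C[C:3]1=[C:9](c2ccccc2F)[CH2:8]C[CH2:6]1` the five-membered ring carries a methyl group on C3 and an ortho-fluorinated phenyl group on C9, with a double bond between those two atoms. C8 and C6, the carbons that give up H8 and H6, flank that double bond, C8 next to C9 and C6 next to C3, and one methylene group links them. In the product `C[C:3]1=[CH:6]C[CH:8]=[C:9]1c1ccccc1F` the ring holds two double bonds: C9-C3 drops to a single bond, C8-C9 rises to a double bond and C3-C6 rises to a double bond. The two hydrogens leave as `[H][H]`.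

The saddle point of this step and the minima on both sides were optimised at B3LYP-D3(BJ)/def2-SVP in the gas phase, and every other level here is a single point on those geometries. How high does the saddle point stand above the reactant? What does each change of level do to that number, and what energy separates the two sides of the step? Unless something else is named, an energy here is an electronic energy at B3LYP-D3(BJ)/def2-SVP in the gas phase and a barrier is counted from the reactant at its lowest located minimum.

The first change to take is the dispersion term. At B3LYP-D3(BJ)/def2-SVP, in electronic energy, the D3(BJ) dispersion term lowers the barrier, counted from the reactant at its lowest located minimum, by 2.3 kcal/mol. Next comes a change of basis set alone. In electronic energy in the gas phase, the change from B3LYP-D3(BJ)/def2-SVP to B3LYP-D3(BJ)/def2-TZVP//B3LYP-D3(BJ)/def2-SVP moves the barrier, counted from the reactant at its lowest located minimum, by 0.5 kcal/mol: the two values count as about the same. The last of the three changes touches functional and basis set at once. In electronic energy in the gas phase, the change from B3LYP-D3(BJ)/def2-SVP to ωB97M-V/def2-TZVP//B3LYP-D3(BJ)/def2-SVP raises the barrier, counted from the reactant at its lowest located minimum, by 4.0 kcal/mol.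

Now the barriers themselves, in the same order of levels. With the saddle point and the minima on both sides kept as optimised at B3LYP-D3(BJ)/def2-SVP, the barrier in electronic energy above the reactant at its lowest located minimum in the gas phase comes to 61.3 kcal/mol at B3LYP-D3(BJ)/def2-SVP, 63.6 kcal/mol at B3LYP/def2-SVP, 61.8 kcal/mol at B3LYP-D3(BJ)/def2-TZVP and 65.3 kcal/mol at ωB97M-V/def2-TZVP.

There remain the two ends of the path: `CC1=C(c2ccccc2F)CCC1` on one side, `CC1=CCC=C1c1ccccc1F` and `[H][H]` on the other. The calculation assigns the step a reaction energy of 33.1 kcal/mol at B3LYP-D3(BJ)/def2-SVP in the gas phase, in electronic energy, between the separate, relaxed molecules of the two sides. In the same order of levels, next stands a reaction energy of 31.5 kcal/mol at B3LYP/def2-SVP//B3LYP-D3(BJ)/def2-SVP in the gas phase, in electronic energy, between the separate, relaxed molecules of the two sides. Then comes a reaction energy of 30.5 kcal/mol at B3LYP-D3(BJ)/def2-TZVP//B3LYP-D3(BJ)/def2-SVP in the gas phase, in electronic energy, between the separate, relaxed molecules of the two sides. The series closes with a reaction energy of 33.1 kcal/mol at ωB97M-V/def2-TZVP//B3LYP-D3(BJ)/def2-SVP in the gas phase, in electronic energy, between the separate, relaxed molecules of the two sides.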